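The forecaster thought at once of a single bond in the ring, the one that would have to give way. The step in question is `CO[C:2]1=[CH:8][C@H:7](c2ccncc2)[C:4]1=O>>CO[C:2](/[CH:8]=[CH:7]/c1ccncc1)=[C:4]=O`. The step drawn here, read from left to right, is an electrocyclic ring opening of a cyclobutenone to a vinylketene.

The drawn structures fix the bookkeeping. On the left stands a four-membered ring of C2, C8, C7 and C4. C4 is the carbonyl carbon, C2 carries the methoxy group, and C8 carries one hydrogen. C7, the saturated ring carbon, carries one hydrogen and the pyridine ring, which is joined through its carbon opposite the nitrogen. The ring double bond runs between C2 and C8. On the right the four-membered ring is gone. C4-C7 breaks, and no bond forms. C8-C7 rises to a double bond, C2-C8 drops to a single bond, and C4-C2 rises to a double bond, so C4 ends up doubly bonded to both C2 and its oxygen. The drawn product has the pyridine ring and C2 trans across the new double bond.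

From these structures the forecaster reasoned that the pyridine ring would rotate outward into that trans arrangement. It expected the ring to begin conjugating with the developing C8-C7 double bond at the transition state, and it argued that this would lower the barrier. The forecaster reasoned that the methoxy group on C2 would feed electron density toward the carbonyl (a mistake, since in the cyclobutenone it donates through the ring double bond to C8 instead) and help the stretched C4-C7 bond loosen. The forecaster expected this help to be moderate. It judged that the two groups would bring the barrier down somewhat. The forecaster expected C4-C7 at the transition state to be stretched well beyond a normal single bond but not yet severed. The forecaster concluded that this stretch and the partly developed conjugation would place the transition state centrally on the path.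

The calculation locates the saddle point of this opening, with a single imaginary frequency of 433i cm-1. The ring bond that has to go is the natural place to start. The optimised structures have C4-C7 measuring 1.58 Å at the reactant end of the path, and then C4-C7 measuring 2.22 Å at the transition state. For the breaking bond, the forecast of 2.15 Å for C4-C7 was 0.07 Å too short, which counts as a hit.

How far have the bonds changed at that point? A length answers only part of this question, and the bond orders are the next thing to read. For what comes now, the charges are IAO charges and the bond orders are of Wiberg's kind, in the IAO basis, at B3LYP-D3(BJ)/def2-SVP. The saddle point has a C4-C7 bond order of 0.36 at the transition state. Among the other three bonds on the list the calculation has a C4-C2 bond order of 1.25, a C8-C7 bond order of 1.30 and a C2-C8 bond order of 1.40. C4-C7 has made 64% of its change in bond order. Turning to where the saddle point sits on the path, the blind forecast that the transition state would be central does not hold: the transition state is late. Along the path the bonds change in one stage.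

The two carbons of the breaking bond can also be followed by their charges. The carbonyl carbon has 0.35 e on C4 at the reactant end of the path, then 0.33 e on C4 at the transition state. The ring carbon bearing the pyridine has -0.15 e on C7 at the reactant end of the path, then -0.20 e on C7 at the transition state.

That leaves the energy of the step. Unless something else is named, an energy here is an electronic energy at ωB97X-D/def2-TZVP on geometries from B3LYP-D3(BJ)/def2-SVP in the gas phase, and a barrier is counted from the minimum at the reactant end of the path. The ring opening comes with a 10.5 kcal/mol reaction energy in electronic energy between the minima at the two ends of the path at ωB97X-D/def2-TZVP//B3LYP-D3(BJ)/def2-SVP in the gas phase. Going from the gas phase to the SMD (solvation model based on density) continuum model of acetonitrile at B3LYP-D3(BJ)/def2-SVP, in electronic energy, moves the barrier, counted from the minimum at the reactant end of the path, by 0.8 kcal/mol, which counts as about the same. Going from the gas phase to the SMD (solvation model based on density) continuum model of toluene at B3LYP-D3(BJ)/def2-SVP, in electronic energy, moves the barrier, counted from the minimum at the reactant end of the path, by 0.7 kcal/mol, which counts as about the same. Last comes the height of the climb itself. With the saddle point and the minima on both sides kept as optimised at B3LYP-D3(BJ)/def2-SVP, the barrier in electronic energy above the minimum at the reactant end of the path in the gas phase comes to 23.6 kcal/mol at B3LYP-D3(BJ)/def2-SVP, 23.4 kcal/mol at B3LYP-D3(BJ)/6-31G(d), 27.6 kcal/mol at PBE0-D3(BJ)/def2-SVP, 25.8 kcal/mol at PBE0-D3(BJ)/def2-TZVP and 29.2 kcal/mol at ωB97X-D/def2-TZVP. The blind forecast of 26.0 kcal/mol for the barrier in electronic energy above the minimum at the reactant end of the path at ωB97X-D/def2-TZVP//B3LYP-D3(BJ)/def2-SVP in the gas phase was 3.2 kcal/mol too low.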